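I look at the drawn step: `Br[C:4]#[N+:6][O-:2].CS[C:8](C)=[CH2:5]>>CS[C@@:8]1(C)[O:2][N:6]=[C:4](Br)[CH2:5]1`. C4 carries bromine and is bonded to N6, and N6 bears O2. C5 is a bare methylene end. C8 carries a methyl group and a methylthio group. Two bonds form: C4-C5 and O2-C8. C5-C8 drops to a single bond. The product ring holds five atoms: O2, N6, C4, C5 and C8. The step drawn here, read from left to right, is a 1,3-dipolar cycloaddition of a nitrile oxide to an alkene.

How high is the climb? From these structures one would expect a very reactive dipole with a low distortion cost. The forecaster thought the bromine on C4 would make the dipole more electrophilic. The bromine should also shrink the frontier-orbital gap toward the electron-rich alkene. The two groups on C8 should add a penalty at the oxygen end.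

What about the end of the path? The forecaster reasoned that a carbon-carbon pi bond and the triple-bond character of the dipole would give way to two sigma bonds and a carbon-nitrogen double bond. That exchange should be strongly exothermic. The forecaster assumed that the gem-disubstitution at C8 and the sulfur substituent would reduce the gain slightly.

Now I need an energy: here the level is ωB97M-V/def2-TZVP//B3LYP-D3(BJ)/def2-SVP in the gas phase, energies are told in electronic energy and a barrier is measured from the separated molecules, save where something else is named. The calculation finds a barrier of 8.3 kcal/mol at ωB97M-V/def2-TZVP//B3LYP-D3(BJ)/def2-SVP in the gas phase, in electronic energy, above the separated molecules. Concerning that climb, the blind forecast of 11.0 kcal/mol for the barrier in electronic energy above the separated molecules at ωB97M-V/def2-TZVP//B3LYP-D3(BJ)/def2-SVP in the gas phase proved 2.7 kcal/mol too high.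

I go through the kinds of energy, one at a time. Zero-point energy is the vibrational energy a molecule keeps even in its lowest state. With it I get a barrier of 8.8 kcal/mol at ωB97M-V/def2-TZVP//B3LYP-D3(BJ)/def2-SVP in the gas phase, in electronic energy with zero-point energy, above the separated molecules. Enthalpy gives a barrier of 8.2 kcal/mol at ωB97M-V/def2-TZVP//B3LYP-D3(BJ)/def2-SVP in the gas phase, in enthalpy, above the separated molecules. Next comes a barrier of 20.7 kcal/mol at ωB97M-V/def2-TZVP//B3LYP-D3(BJ)/def2-SVP in the gas phase, in free energy (harmonic, 1 atm), above the separated molecules. Treating the low modes after Grimme yields a barrier of 20.6 kcal/mol at ωB97M-V/def2-TZVP//B3LYP-D3(BJ)/def2-SVP in the gas phase, in free energy (low modes after Grimme, 1 atm), above the separated molecules.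

Now I change the standard state. The harmonic treatment brings a barrier of 18.8 kcal/mol at ωB97M-V/def2-TZVP//B3LYP-D3(BJ)/def2-SVP in the gas phase, in free energy (harmonic, 1 M), above the separated molecules. The Grimme treatment brings a barrier of 18.7 kcal/mol at ωB97M-V/def2-TZVP//B3LYP-D3(BJ)/def2-SVP in the gas phase, in free energy (low modes after Grimme, 1 M), above the separated molecules.

So far I have counted from the separated molecules. The two partners also form a complex, and that is a second zero. Counted from it, I have a barrier of 13.8 kcal/mol at ωB97M-V/def2-TZVP//B3LYP-D3(BJ)/def2-SVP in the gas phase, in electronic energy, above the complex of the two partners. The same zero serves for free energy too: a barrier of 14.5 kcal/mol at ωB97M-V/def2-TZVP//B3LYP-D3(BJ)/def2-SVP in the gas phase, in free energy (low modes after Grimme, 1 atm), above the complex of the two partners.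

Now I turn to where the step leads. I note a reaction energy of -45.0 kcal/mol at B3LYP-D3(BJ)/def2-SVP in the gas phase, in electronic energy, between the minima at the two ends of the path. I also have a reaction energy of -54.8 kcal/mol at ωB97M-V/def2-TZVP//B3LYP-D3(BJ)/def2-SVP in the gas phase, in electronic energy, between the minima at the two ends of the path. The step has a reaction energy of -60.3 kcal/mol at ωB97M-V/def2-TZVP//B3LYP-D3(BJ)/def2-SVP in the gas phase, in electronic energy, between the separate, relaxed molecules of the two sides. The blind forecast of -44.0 kcal/mol for the reaction energy in electronic energy between the separate, relaxed molecules of the two sides at ωB97M-V/def2-TZVP//B3LYP-D3(BJ)/def2-SVP in the gas phase proved 16.3 kcal/mol too high.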